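`C[N@@H+:1](c1ccccc1)[BH3-:9].C[CH:7]=[O:2]`

H1-O2 and H9-C7 form in this step, and H1-N1 and B9-H9 break. Here is the reaction as drawn, and I want you to read it with those four labels in mind: `C[N@@H+:1](c1ccccc1)[BH3-:9].C[CH:7]=[O:2]>>C[N:1](c1ccccc1)[BH2:9].C[CH2:7][OH:2]`. As drawn, from left to right, this step is a transfer of two hydrogens from an amine borane to a carbonyl group.

Take the left-hand side piece by piece. In the amine borane `[BH3-:9][N@@H+:1](C)c1ccccc1`, N1 carries a methyl group, a phenyl ring, H1 and the boron atom B9, which gives it a formal plus charge. B9 carries H9 and two further hydrogens, and it bears a formal minus charge. Its partner `C[CH:7]=[O:2]` has a carbonyl group, with C7 joined to O2 by a double bond and a methyl group on C7.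

Now read the right-hand side. The former H1 stands on O2, the former H9 stands on C7, and C7-O2 drops to a single bond. N1 and B9 are still joined, and neither carries a formal charge any more. So count what has to happen: two bonds form, two bonds break, and each of the hydrogens H1 and H9 changes partner.

Two conventions come with the numbers you are about to meet. Unless something else is named, an energy here is an electronic energy at B3LYP-D3(BJ)/def2-SVP in the gas phase and a barrier is counted from the complex of the two partners. The bond orders are of Wiberg's kind, in the IAO basis.

Now start walking. Keep your eye on H1, between N1 and O2, and on H9, between B9 and C7. The point at 25% of the stretch of the path in which the bonds change has an electronic energy at B3LYP-D3(BJ)/def2-SVP in the gas phase of 9.9 kcal/mol above the complex of the two partners, with 1.52 Å for H1-O2 (bond order 0.16), 1.68 Å for H9-C7 (0.19), 1.05 Å for H1-N1 (0.72), 1.26 Å for B9-H9 (0.76).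

Stay with H1 and H9. Where does the transition state lie? The transition state is reached at 40% of the stretch of the path in which the bonds change. How high is it? The calculation puts the climb at a 12.2 kcal/mol barrier in electronic energy above the complex of the two partners at B3LYP-D3(BJ)/def2-SVP in the gas phase. Beside it stands a 16.4 kcal/mol barrier in electronic energy above the complex of the two partners at ωB97M-V/def2-TZVP//B3LYP-D3(BJ)/def2-SVP in the gas phase. How far have the bond changes come there? Judged by how far the bond changes have come at the transition state, 38% on average (under 40% early, over 60% late), the transition state is early; the per cent of the stretch says where it lies on the way, which is another measure.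

Now take the two hydrogens one at a time. Do H1-O2 and H1-N1 change together, or one after the other? Along the path H1-O2 and H1-N1 change together. And how do these two stand at the transition state itself? H1-O2 and H1-N1 are about equally far along at the transition state. What about the other hydrogen, how do B9-H9 and H9-C7 compare there? At the transition state, B9-H9 and H9-C7 are about equally far along. And how does H9-C7 stand against H1-O2? At the transition state, H9-C7 is further along than H1-O2.

Go on past the summit and look again at H1 and H9, with the same four bonds in view. The point at 50% of the stretch of the path in which the bonds change has an electronic energy at B3LYP-D3(BJ)/def2-SVP in the gas phase of 6.2 kcal/mol above the complex of the two partners, with 1.06 Å for H1-O2 (bond order 0.61), 1.20 Å for H9-C7 (0.67), 1.43 Å for H1-N1 (0.27), 1.51 Å for B9-H9 (0.27).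

From the point at 50% of that stretch the energy has 21.9 kcal/mol yet to fall to the minimum at the product end of the path. The calculation gives a reaction energy that comes to -15.7 kcal/mol in electronic energy between the minima at the two ends of the path at B3LYP-D3(BJ)/def2-SVP in the gas phase.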